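Two bonds have to be made in `CC[N+:9](=[CH2:7])[O-:2].C[C:1](C)=[CH:6]C(F)(F)F>>CC[N:9]1[CH2:7][C:1](C)(C)[C@@H:6](C(F)(F)F)[O:2]1`: C7-C1 and O2-C6. On the board, C7-N9 drops to a single bond, and C1-C6 drops to a single bond as well. C7 is joined to C1 and O2 to C6, so a ring of five atoms closes, with N9 in it.

Now the one change. The alkene drawn above carries a trifluoromethyl group on C6. The second member's alkene, `C[C:1](C)=[CH:6]C(F)F`, carries a difluoromethyl group there, with one fluorine traded for a hydrogen. The dipole `C=[N+]([O-])CC` is the same in both, as are the two methyl groups on C1. The varied group stands directly on C6, an atom that takes on a new bond, and C1 is its neighbour across the old alkene bond.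

What does this one swap do to the barrier? And what does it do at the transition state, at O2-C6, the bond on the carbon that carries the group, and then at C7-C1, the bond on the other alkene carbon?

We need energies now, and what follows is electronic energy at ωB97M-V/def2-TZVP on geometries from B3LYP-D3(BJ)/def2-SVP in the gas phase, with each barrier counted from the separated molecules, wherever nothing else is named. The trifluoromethyl member has a barrier of 14.7 kcal/mol in electronic energy above the separated molecules at ωB97M-V/def2-TZVP//B3LYP-D3(BJ)/def2-SVP in the gas phase for the trifluoromethyl member. The difluoromethyl member comes to a barrier of 13.7 kcal/mol in electronic energy above the separated molecules at ωB97M-V/def2-TZVP//B3LYP-D3(BJ)/def2-SVP in the gas phase for the difluoromethyl member. Setting the pair side by side, the barrier in electronic energy above the separated molecules at ωB97M-V/def2-TZVP//B3LYP-D3(BJ)/def2-SVP in the gas phase of the difluoromethyl member lies 1.1 kcal/mol below that of the trifluoromethyl member.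

On to the saddle points. In the trifluoromethyl member the reacting atoms form a ring of five atoms, exo, and in the difluoromethyl member they form a ring of five atoms, exo. We start at C6: how long is O2-C6 in each member? Then C7-C1: how long is that one? How much of their change in bond order have the two forming bonds made, and how evenly?

A word on the measure: bond orders are Wiberg bond orders in the IAO basis, at B3LYP-D3(BJ)/def2-SVP. Across the pair, the two members are about the same in the C7-C1 distance, the O2-C6 distance, the mean share of their change in bond order that the two forming bonds have made and the synchronicity, all at the transition state. As for the place on the path, the transition state is central in both members.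

That leaves the end of the step, the ring as drawn in `CCN1CC(C)(C)[C@@H](C(F)(F)F)O1` and in `CCN1CC(C)(C)[C@@H](C(F)F)O1`. Where does each member come to rest? In the calculation, the reaction energy in electronic energy between the separate, relaxed molecules of the two sides at ωB97M-V/def2-TZVP//B3LYP-D3(BJ)/def2-SVP in the gas phase for the trifluoromethyl member, -32.5 kcal/mol, is higher than that for the difluoromethyl member, -34.3 kcal/mol.

We finish with the method that supplied the geometries, where the barrier in electronic energy above the separated molecules at B3LYP-D3(BJ)/def2-SVP in the gas phase for the trifluoromethyl member, 8.4 kcal/mol, is higher than that for the difluoromethyl member, 7.3 kcal/mol.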